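Two new bonds have to be made in `CS[c:2]1o[cH:6][cH:9][cH:5]1.CC(=O)OC[CH:7]=[O:3]>>CS[C@@:2]12O[C@@H:6]([CH:9]=[CH:5]1)[O:3][C@@H:7]2COC(C)=O`: C2-C7 closes between the ring carbon that carries the methylthio group and the aldehyde carbon, and C6-O3 closes between the other ring carbon next to the ring oxygen and the aldehyde oxygen. No bond is drawn as breaking. C7-O3 drops to a single bond, C2-C5 and C9-C6 each drop to a single bond, and C5-C9 rises to a double bond. In the product the old ring oxygen bridges C2 and C6, and O3 and C7 form a second bridge between those two carbons. The methylthio group stays on C2 and the acetoxymethyl group on C7.

As drawn, from left to right, this step is a hetero-Diels-Alder reaction of a diene with a heterodienophile.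

How high is the saddle point of this step, and by how much does that height differ from level to level? The saddle point and the minima on both sides were optimised at B3LYP-D3(BJ)/def2-SVP, and every other level in this text is a single point on those geometries. At the saddle point the reacting atoms form a ring of six atoms, and the arrangement is exo. From here on, what follows is electronic energy at B3LYP-D3(BJ)/def2-SVP in the gas phase, with each barrier counted from the separated molecules, wherever nothing else is named. The optimised structures give a barrier of 22.2 kcal/mol above the separated molecules, in electronic energy at B3LYP-D3(BJ)/def2-SVP in the gas phase.

What do the single points give for this saddle point? Take them by their names: one functional with one basis set and then another, and then a different functional. The first single point shares its basis set with the optimisation, and it gives a barrier of 30.7 kcal/mol above the separated molecules, in electronic energy at B3LYP/def2-SVP//B3LYP-D3(BJ)/def2-SVP in the gas phase. The second has another basis set and comes to a barrier of 29.2 kcal/mol above the separated molecules, in electronic energy at B3LYP/6-31G(d)//B3LYP-D3(BJ)/def2-SVP in the gas phase. The third has another functional and another basis set, and it yields a barrier of 24.9 kcal/mol above the separated molecules, in electronic energy at ωB97M-V/def2-TZVP//B3LYP-D3(BJ)/def2-SVP in the gas phase.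

Where does the product lie against the starting molecules? The optimised structures give a reaction energy of 1.6 kcal/mol between the separate, relaxed molecules of the two sides, in electronic energy at B3LYP-D3(BJ)/def2-SVP in the gas phase. The first single point gives a reaction energy of 10.2 kcal/mol between the separate, relaxed molecules of the two sides, in electronic energy at B3LYP/def2-SVP//B3LYP-D3(BJ)/def2-SVP in the gas phase. The second comes to a reaction energy of 7.9 kcal/mol between the separate, relaxed molecules of the two sides, in electronic energy at B3LYP/6-31G(d)//B3LYP-D3(BJ)/def2-SVP in the gas phase. The third yields a reaction energy of -1.8 kcal/mol between the separate, relaxed molecules of the two sides, in electronic energy at ωB97M-V/def2-TZVP//B3LYP-D3(BJ)/def2-SVP in the gas phase.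

How big is the gap between each single point and the optimisation's own barrier? Taking the levels in the order used above, from B3LYP-D3(BJ)/def2-SVP to B3LYP/def2-SVP//B3LYP-D3(BJ)/def2-SVP the barrier, counted from the separated molecules, rises by 8.5 kcal/mol; both barriers are in electronic energy in the gas phase. For the second single point, from B3LYP-D3(BJ)/def2-SVP to B3LYP/6-31G(d)//B3LYP-D3(BJ)/def2-SVP the barrier, counted from the separated molecules, rises by 7.0 kcal/mol; both barriers are in electronic energy in the gas phase. For the third, from B3LYP-D3(BJ)/def2-SVP to ωB97M-V/def2-TZVP//B3LYP-D3(BJ)/def2-SVP the barrier, counted from the separated molecules, rises by 2.7 kcal/mol; both barriers are in electronic energy in the gas phase.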